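Bonds to make and break in `N#Cc1ccc(/[C:9]([CH:8]=[CH2:6])=[CH:3]/[CH:2]=[C:1]=O)cc1>>N#Cc1ccc([C:9]2=[CH:8][CH2:6][C:1](=O)[CH:2]=[CH:3]2)cc1`: C1-C6 forms, and it is the one new bond; nothing on the list breaks outright, and the other five just change order. As drawn, from left to right, this step is a six-electron ring closure of a dienylketene to a cyclohexa-2,4-dienone.

Note to self: read the reactant as an open chain and walk it from the methylene end. C6 carries two hydrogens and is double-bonded to C8. C8 carries one hydrogen and is joined by a single bond to C9. C9 has no hydrogen; it is double-bonded to C3 and carries the aryl group. C3 has one hydrogen and a single bond to C2. C2 has one hydrogen and a double bond to C1, and C1 has its second double bond to oxygen, which makes up the ketene unit. The two ends of the chain are C6 and C1, and those are the atoms that join.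

Now the bookkeeping, one bond at a time. C1-C6 forms and closes the ring. C8-C6 drops to a single bond, and C9-C8 rises to a double bond. C3-C9 drops to a single bond, and C2-C3 rises to a double bond. C1-C2 drops to a single bond. Count check: three carbon-carbon double bonds in the reactant, two in the product, plus the new single bond.

The product has a six-membered ring, running C1, C2, C3, C9, C8, C6 and back to C1. C1 is now a ketone carbon and keeps its oxygen. C6 is the one ring carbon with no double bond, a methylene between C1 and C8.

What the two atoms of the new bond bear: two hydrogens on C6, the oxygen on C1, and no other group on either. C2, C3 and C8 carry one hydrogen each. The one substituent in the whole system is the para-cyanophenyl group on C9, a benzene ring with the cyano group opposite its link to C9. C9 is bonded to neither C1 nor C6. In the product it stands three bonds from C1 whichever way round the ring you count, and two bonds from C6 through C8.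

Counted from the minimum at the reactant end of the path, the energies are electronic, at B3LYP-D3(BJ)/def2-SVP in the gas phase; how far a bond has come is measured by the share made of its change in Wiberg bond order from end to end of the path. 6.9 kcal/mol is the barrier, -27.4 kcal/mol the reaction energy. The saddle point has C1-C6 at 2.19 Å (bond order 0.28). At the saddle point the forming bond has come 28% of its way; its class, 94 steps computed alike, has a median of 28%, with eight of ten from 25% to 29%: this step lies at that median. These steps split at their median reaction energy, -28.2 kcal/mol: the more downhill half has its saddle points at a median of 27%, the other half at 28%: in this class the two halves do not part clearly; this step is of the less downhill half. Beside two other classes computed alike, from the most downhill on, each with its median reaction energy and the median of how far the bonds have come at its saddle points: 120 steps of the kind a 1,3-dipolar cycloaddition of an azomethine imine to an alkene: -37.5 kcal/mol, 31%; this step's own class, 94 steps: -28.2 kcal/mol, 28%; 128 steps of the kind a loss of dihydrogen from a five-membered ring (a 1,4-elimination across the ring): +10.1 kcal/mol, 47%.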